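Question: how does the step `FC(F)[C:5]#[N+:8][S-:6].FC(F)(F)[C:9]#[CH:7]>>FC(F)[c:5]1[n:8][s:6][cH:7][c:9]1C(F)(F)F` run, what does its transition state look like and how high is its barrier?

C5 carries a difluoromethyl group and is joined to N8, which carries S6. C9 carries a trifluoromethyl group, and C7, its neighbour across the triple bond, carries a hydrogen. As drawn, from left to right, this step is a 1,3-dipolar cycloaddition of a nitrile sulfide to an alkyne. Partner A is `FC(F)[C:5]#[N+:8][S-:6]`, which bears C5, S6 and N8, and partner B is `[CH:7]#[C:9]C(F)(F)F`, which bears C7 and C9. Two bonds form, C5-C9 and S6-C7. The product has a five-membered ring.

The forecaster reasoned that partner A should be a weakly bound and reactive dipole and that partner B should be a good match for it; it judged the height of the barrier from these two points. The forecaster reasoned that the trifluoromethyl group should give C7 the largest coefficient in the lowest unoccupied orbital of partner B, and that this should suit the sulfur terminus of partner A. The forecaster argued that the groups on C5 and C9 would retard the approach at the carbon-carbon end. The forecaster thought that the large orbitals of sulfur should keep S6-C7 long in absolute terms. The forecaster concluded that S6-C7 would be further along than C5-C9 at the transition state. The forecaster also guessed a length at that point for each forming bond.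

The optimised saddle point has C5-C9 at 2.38 Å and S6-C7 at 2.73 Å at the transition state. For the carbon-carbon end, the forecast of 2.35 Å for C5-C9 is 0.03 Å shorter than the calculated value and counts as a hit. The forecast of 2.50 Å for S6-C7 is 0.23 Å shorter than the calculated value. For comparison, the path has C5-C9 measuring 1.44 Å at the product end of the path and S6-C7 measuring 1.72 Å.

How far has each forming bond come? By bond order is meant the Wiberg bond order in the IAO basis, by charge the IAO charge, at B3LYP-D3(BJ)/def2-SVP. C5-C9 has made 16% of its change in bond order at the transition state, and S6-C7 has made 18% of its change in bond order. The bond order of C5-C9 at the transition state, 0.20, and that of S6-C7, 0.23, are about the same. The triple bonds of the two partners show a C9-C7 bond order of 2.62 at the transition state and a C5-N8 bond order of 2.22. On the relative progress of the two forming bonds, the blind forecast that S6-C7 would be further along than C5-C9 at the transition state does not hold: at the transition state, S6-C7 and C5-C9 are about equally far along. The structure carries a synchronicity of 0.95 at the transition state, and the path runs in one stage. The two forming bonds have made 17% of their change in bond order on average at the transition state, and the transition state is early.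

Which partner gives electrons? Partner A has given up 0.09 e of charge at the transition state, and partner B has taken up 0.09 e of charge at the transition state. The frontier orbitals stand beside this charge flow: the gap from the HOMO of partner A to the LUMO of partner B at B3LYP-D3(BJ)/def2-SVP, 6.3 eV, is smaller than the gap from the HOMO of partner B to the LUMO of partner A at B3LYP-D3(BJ)/def2-SVP, 7.4 eV.

Energies come next. The level is ωB97M-V/def2-TZVP//B3LYP-D3(BJ)/def2-SVP in the gas phase and the energies are given in electronic energy, unless something else is named; a barrier is counted from the complex of the two partners. What does it cost to bend each partner into shape? The electronic distortion energy of partner B at B3LYP-D3(BJ)/def2-SVP in the gas phase, 7.3 kcal/mol, is smaller than that of partner A, 9.9 kcal/mol. Against this cost stands an electronic interaction energy of -16.0 kcal/mol between the two distorted partners at the transition state at B3LYP-D3(BJ)/def2-SVP in the gas phase.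

How high is the barrier? The calculation gives a 10.3 kcal/mol barrier in electronic energy above the complex of the two partners at ωB97M-V/def2-TZVP//B3LYP-D3(BJ)/def2-SVP in the gas phase. The blind forecast of 12.0 kcal/mol for the barrier in electronic energy above the complex of the two partners at ωB97M-V/def2-TZVP//B3LYP-D3(BJ)/def2-SVP in the gas phase lies 1.7 kcal/mol over the calculated value and counts as a hit. The step ends with a reaction energy in electronic energy between the minima at the two ends of the path at ωB97M-V/def2-TZVP//B3LYP-D3(BJ)/def2-SVP in the gas phase that comes to -93.8 kcal/mol.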